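Question: how high is the barrier of the step below, and how far does the number differ between the levels of theory applied to its structures?

The step as drawn is `COC(=O)C[N+:2](=[CH2:3])[O-:5].CC/[CH:9]=[CH:4]/C>>CC[C@@H:9]1[O:5][N:2](CC(=O)OC)[CH2:3][C@H:4]1C`. On the left, N2 carries a positive formal charge and has three neighbours: O5, with a negative formal charge; the methylene end C3; and a methylene group that bears the ester group. In the alkene, C9 bears an ethyl group and C4 bears a methyl group. On the right, C3-C4 is a new bond and O5-C9 is a new bond, and O5, N2, C3, C4 and C9 make up a five-membered ring with no formal charges. In the same step, C3-N2 drops to a single bond and C4-C9 drops to a single bond.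

The step drawn here, read from left to right, is a 1,3-dipolar cycloaddition of a nitrone to an alkene.

The saddle point considered here is the endo one, with methyl as the reference group, and its reacting atoms form a ring of five atoms. This saddle point and the minima on both sides were optimised at B3LYP-D3(BJ)/def2-SVP, and every other level here is a single point on those structures. What is open is the height of the step and the energy between its two sides, at each level.

For what follows, energies are given in electronic energy at B3LYP-D3(BJ)/def2-SVP in the gas phase and a barrier is counted from the separated molecules, unless something else is named. Computed on the optimised structures, the step has a 6.7 kcal/mol barrier above the separated molecules, in electronic energy at B3LYP-D3(BJ)/def2-SVP in the gas phase. Its two sides are separated by a reaction energy of -35.9 kcal/mol between the separate, relaxed molecules of the two sides, in electronic energy at B3LYP-D3(BJ)/def2-SVP in the gas phase.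

What comes from the level that differs from this one in its basis set alone? The single point there yields a 6.2 kcal/mol barrier above the separated molecules, in electronic energy at B3LYP-D3(BJ)/6-31G(d)//B3LYP-D3(BJ)/def2-SVP in the gas phase. For the two sides, the calculation gives a reaction energy of -37.2 kcal/mol between the separate, relaxed molecules of the two sides, in electronic energy at B3LYP-D3(BJ)/6-31G(d)//B3LYP-D3(BJ)/def2-SVP in the gas phase. In electronic energy in the gas phase, the change from B3LYP-D3(BJ)/def2-SVP to B3LYP-D3(BJ)/6-31G(d)//B3LYP-D3(BJ)/def2-SVP moves the barrier, counted from the separated molecules, by 0.5 kcal/mol: the two values count as about the same.

And what comes from the level that keeps that basis set and changes the density functional? Its single point yields an 8.5 kcal/mol barrier above the separated molecules, in electronic energy at M06-2X/6-31G(d)//B3LYP-D3(BJ)/def2-SVP in the gas phase. The two sides now stand apart by a reaction energy of -45.7 kcal/mol between the separate, relaxed molecules of the two sides, in electronic energy at M06-2X/6-31G(d)//B3LYP-D3(BJ)/def2-SVP in the gas phase. In electronic energy in the gas phase, the change from B3LYP-D3(BJ)/def2-SVP to M06-2X/6-31G(d)//B3LYP-D3(BJ)/def2-SVP raises the barrier, counted from the separated molecules, by 1.8 kcal/mol. Outside that comparison, ωB97M-V/def2-TZVP, which benchmarks usually find more accurate, gives this step a barrier of 12.6 kcal/mol and a reaction energy of -38.4 kcal/mol on the same geometries.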